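Question: for the step `C[N+:3](=[CH2:1])[N-:2]C(=O)C(F)(F)F.CCC[CH:4]=[CH2:7]>>CCC[C@H:4]1[N:2](C(=O)C(F)(F)F)[N:3](C)[CH2:1][CH2:7]1`, how long are the two forming bonds at the transition state, how far have they come there, and how high is the climb?

The forecaster thought that the groups on the dipole would decide which end would reach the alkene first. The step drawn here, read from left to right, is a 1,3-dipolar cycloaddition of an azomethine imine to an alkene. Partner A is `[CH2:1]=[N+:3](C)[N-:2]C(=O)C(F)(F)F`, which bears C1, N2 and N3, and partner B is `[CH2:7]=[CH:4]CCC`, which bears C4 and C7.

The structures can be read as drawn. In partner A, N3 carries a methyl group, a formal positive charge and a double bond to the terminal carbon C1. N2 is bonded to N3, carries the formal negative charge and bears the trifluoroacetyl group. In partner B, C4 carries the propyl chain and C7 is the methylene end of the double bond. Two bonds form, C1-C7 and N2-C4, while C1-N3 and C7-C4 each drop to a single bond. The product holds a five-membered ring with two neighbouring nitrogen atoms.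

The forecaster argued that the trifluoroacetyl group would pull electron density away from N2 and leave it a poor nucleophile. It reasoned that the methylated nitrogen N3 would make C1 the electrophilic and most reactive terminus. It assumed that C7 would be the site of attack on the alkene, and it reasoned that the propyl group would stabilise partial positive charge at C4 as the bond at C1 developed. The forecaster concluded that the transition state should be markedly uneven, with C1-C7 the shorter forming bond and N2-C4 trailing it. The forecaster judged that one bond fairly formed and the other still long should mean intermediate progress overall, and it judged the transition state central. The forecaster reasoned that neither partner would be strongly polarised toward the other, so the electronic climb should be moderate. The forecaster expected the entropy cost of joining two molecules to add a further share in free energy. From these two terms the forecaster inferred its figure for the barrier.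

The optimised transition state settles the lengths. At the carbon terminus of the dipole the structure has C1-C7 measuring 2.11 Å at the transition state. The forecast of 2.15 Å for C1-C7 proved 0.04 Å too long, which counts as a hit. The nitrogen terminus shows N2-C4 measuring 2.41 Å. The forecast of 2.50 Å for N2-C4 proved 0.09 Å too long, which counts as a hit. The finished ring gives the scale, with C1-C7 measuring 1.53 Å at the product end of the path and N2-C4 measuring 1.49 Å.

Bond orders come next. Bond orders are Wiberg bond orders in the IAO basis and charges are IAO charges, at B3LYP-D3(BJ)/def2-SVP. The saddle point carries a C1-C7 bond order of 0.41 at the transition state and an N2-C4 bond order of 0.22. The two bonds drawn double in the reactants show a C1-N3 bond order of 1.38 and a C7-C4 bond order of 1.54. Set against the whole way to the product, C1-C7 stands at 40% of its change in bond order, and N2-C4 stands at 22% of its change in bond order. The two forming bonds have made 31% of their change in bond order on average. The blind forecast that the transition state would be central does not hold: this is an early transition state. The path has a single stage. Along the path N2-C4 lags behind C1-C7.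

That leaves the energies. Unless the sentence names something else, read every energy as free energy (low modes after Grimme, 1 M) at ωB97M-V/def2-TZVP on geometries from B3LYP-D3(BJ)/def2-SVP in the gas phase and every barrier as measured from the separated molecules. Reactants and product are separated by a -31.2 kcal/mol reaction energy in free energy (low modes after Grimme, 1 M) between the separate, relaxed molecules of the two sides at ωB97M-V/def2-TZVP//B3LYP-D3(BJ)/def2-SVP in the gas phase. The frontier orbitals of the two partners are the next thing to compare. The gap from the HOMO of partner A to the LUMO of partner B at B3LYP-D3(BJ)/def2-SVP, 7.1 eV, is larger than the gap from the HOMO of partner B to the LUMO of partner A at B3LYP-D3(BJ)/def2-SVP, 4.7 eV. The climb itself can be split into what each partner pays to change shape and what the two partners gain from each other. The 16.4 kcal/mol of electronic energy to distort partner A, the 6.4 kcal/mol of electronic energy to distort partner B and the electronic interaction energy of -20.3 kcal/mol between them add up to the barrier of 2.5 kcal/mol in electronic energy above the separated molecules at B3LYP-D3(BJ)/def2-SVP in the gas phase. Turning to free energy, the calculation gives a barrier of 23.6 kcal/mol in free energy (low modes after Grimme, 1 M) above the separated molecules at ωB97M-V/def2-TZVP//B3LYP-D3(BJ)/def2-SVP in the gas phase. The blind forecast of 24.0 kcal/mol for the barrier in free energy (low modes after Grimme, 1 M) above the separated molecules at ωB97M-V/def2-TZVP//B3LYP-D3(BJ)/def2-SVP in the gas phase proved 0.4 kcal/mol too high, which counts as a hit.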